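Looking at `[C@H]1(O)C=CC2[C@]([C@H]1C)(C)C[C@@H]([C:1](C(O)=O)=[CH2:5])C(=O)C=2.[N:3](C)(C)[CH2:4]>>C1C2=CC(=O)[C@H]([C:1]([CH2:5][CH2:4][N:3](C)C)C(O)=O)C[C@]2(C)[C@H]([C@@H](O)C=1)C`, the forecaster thought of the radical carbon C4 attacking the bare methylene carbon C5. What happens here is an attack of a carbon radical on the methylene end of an alkene that bears a carbonyl group. On the side of the substrate, C1 bears the carboxylic acid group and the ring carbon beside the ketone, and C5 is its methylene partner in the double bond. On the side of the dimethylaminomethyl radical, C4 sits on N3, which carries two methyl groups.

The forecaster reasoned that the unpaired electron would end up on C1, beside the carboxylic acid group. It argued that the lone pair on N3 would make C4 a strongly nucleophilic radical. The carboxylic acid group should polarise the alkene and make C5 the natural site of attack. The forecaster expected C5 to be easy to reach because it carries no substituents. From this polar pairing the forecaster inferred an early transition state with C4 and C5 wide apart. It expected charge transfer from the radical to the alkene to ease the barrier. The forecaster reasoned that counting from the two partners lying side by side would largely remove the entropy penalty of bringing two molecules together. It thought some soft motion would be lost at the saddle point, and that this would add to the barrier.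

Now to the calculation. The zero is the complex of the two partners, in gas-phase free energy (Grimme's treatment of low modes, at 298 K and 1 atm). Behind both energies and geometries stands a neural network potential, OrbMol v2.

The first question for anyone reading the structures is how close the two joining carbons stand at the top of the step. The computed geometry has C5-C4 of length 2.34 Å in the transition state. The forecast of 2.40 Å for C5-C4 was 0.06 Å too long. The bond formed in this step measures C5-C4 at 1.55 Å at the path's end.

Next come the two neighbouring bonds, each seen in all three structures. The alkene carbons show C5-C1 at 1.33 Å at the start of the path, C5-C1 at 1.36 Å in the transition structure and C5-C1 at 1.48 Å at the end of the path. On the side of the dimethylaminomethyl radical stand N3-C4 at 1.38 Å in the path's first minimum, N3-C4 at 1.37 Å in the transition state and N3-C4 at 1.45 Å at the path's product end.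

That leaves the energies, which decide what a chemist would care about most. For the overall balance of the step, the computation finds a -17.3 kcal/mol reaction energy from start to end of the path. The height of the step itself is a barrier that comes to 6.3 kcal/mol. The blind guess of 5.0 kcal/mol for the barrier lay 1.3 kcal/mol too low. Just one starting arrangement and conformer of the partners was followed. The potential was trained to match ωB97M-V/def2-TZVPD.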